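`c1csc(/[CH:8]=[CH:4]/[CH:2]=[CH2:6])c1.N#C[C:1]#[CH:9]>>N#C[C:1]1=[CH:9][CH2:6][CH:2]=[CH:4][C@H:8]1c1cccs1`

`C[Si](C)(C)/[CH:8]=[CH:4]/[CH:2]=[CH2:6].N#C[C:1]#[CH:9]>>C[Si](C)(C)[C@@H:8]1[CH:4]=[CH:2][CH2:6][CH:9]=[C:1]1C#N`

As drawn, from left to right, either reaction is a Diels-Alder reaction with an alkyne as the dienophile.

One group separates the two drawings: the group on C8. In the 2-thienyl member, C8 carries a 2-thienyl ring, a five-membered ring with one sulfur atom, joined through the carbon next to that sulfur. In the trimethylsilyl member, C8 carries a silicon atom with three methyl groups on it. Either group sits directly on an atom that gains a new bond, at one end of the diene. The rest of the drawing is common to both members. The diene is the four-carbon chain C8, C4, C2, C6, with double bonds at C8-C4 and C2-C6 and a methylene end at C6. Its partner is a small alkyne with the triple bond C9-C1: C9 carries a hydrogen and C1 carries a cyano group. Two new bonds are made: C6-C9 forms and C8-C1 forms. No bond breaks in either drawing. C2-C4 rises to a double bond. C6-C2 drops to a single bond. C4-C8 drops to a single bond. C9-C1 drops to a double bond. Each product is a six-membered ring of C1, C9, C6, C2, C4 and C8, with a methylene at C6. In that ring, C8 carries a hydrogen and the varied group, and it stands next to C1, which keeps the cyano group.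

Both kinds of energy rest on the geometries computed at B3LYP-D3(BJ)/def2-SVP, and the harmonic frequencies are computed there too; a gap is called only where it is larger than 1.0 kcal/mol; either member's barrier starts from the separated molecules; the level B3LYP-D3(BJ)/def2-SVP and the gas phase apply to every barrier here; zero-point-corrected means that the zero-point energy of the harmonic vibrations is added to the electronic energy.

In electronic energy one finds a barrier of 9.5 kcal/mol for the 2-thienyl member and of 11.2 kcal/mol for the trimethylsilyl member; the gap is 1.7 kcal/mol, and the lower barrier is the 2-thienyl member's.

The barriers in the zero-point-corrected energy are 10.6 kcal/mol for the 2-thienyl member and 12.4 kcal/mol for the trimethylsilyl member: the two lie 1.8 kcal/mol apart, and the 2-thienyl member has the lower barrier.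

Going from electronic energy to the zero-point-corrected energy, the barrier of the 2-thienyl member moves by +1.1 kcal/mol, that of the trimethylsilyl member by +1.2 kcal/mol; the gap between the two, counted as the trimethylsilyl member's barrier less the 2-thienyl member's, changes from +1.7 kcal/mol to +1.8 kcal/mol, by 0.1 kcal/mol.

For the 97 pairs counted in this class, which 133 reactions make up, the sizes of the moves have these medians: 1.1 kcal/mol for a barrier, 0.1 kcal/mol for a gap; for eight of ten gaps the move is 0.3 kcal/mol or less; 62 of the pairs have a gap that is called in electronic energy: in the zero-point-corrected energy the order is kept in 61 of these, turned round in none and too close to call in 1; this pair is among those counted.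

For a further pair of this class, the gap in the zero-point-corrected energy is usually found within 0.3 kcal/mol of the gap in electronic energy; a single barrier is another matter: its median move, 1.1 kcal/mol, is at least twice the gap's, 0.1 kcal/mol; the 0.3 kcal/mol comes from the spread of the gaps' moves and says nothing of the error of the harmonic treatment.

With 0.1 kcal/mol, the move of this pair's gap lies within the allowance of 0.3 kcal/mol; the pair's order holds: the 2-thienyl member has the lower barrier in electronic energy and in the zero-point-corrected energy.

How often such an estimate holds was counted on some computed cases of the class; for further cases it may hold less often.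

B3LYP-D3(BJ)/def2-SVP puts the electronic barriers too low: on the same geometries ωB97M-V/def2-TZVP gives 18.6 kcal/mol for the 2-thienyl member and 19.4 kcal/mol for the trimethylsilyl member.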